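`C1CC([C@H:3]([C:6](=[O:9])[O-:2])[N+:4](=[O:8])[O-:7])C1`

A: One bond has to break, C6-C3, and the drawing has no bond forming: `C1CC([C@H:3]([C:6](=[O:9])[O-:2])[N+:4](=[O:8])[O-:7])C1>>[O:9]=[C:6]=[O:2].C1CC(/[CH:3]=[N+:4](/[O-:8])[O-:7])C1`.

B: As drawn, from left to right, this step is a loss of carbon dioxide from a nitroacetate anion.

A: For what follows on the bonds, bond orders are Wiberg bond orders in the IAO basis and charges are IAO charges. Now the drawing itself. A four-membered carbon ring stands on both sides of the arrow. On the left, C3 carries that ring, a hydrogen, C6 of the carboxylate group and N4 of the nitro group. C6 holds O9 by a double bond and O2 by a single bond, and O2 bears the negative formal charge. N4 holds O8 by a double bond and O7 by a single bond, with a positive formal charge on N4 and a negative one on O7.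

B: On the right, C6 stands in carbon dioxide, with O9 and O2 each doubly bonded to it. C3 keeps its ring and its hydrogen and is doubly bonded to N4, which holds O7 and O8 by single bonds, each of these two oxygens with a negative formal charge. As drawn, O2-C6 rises to a double bond, C3-N4 rises to a double bond and N4-O8 drops to a single bond. O9-C6 is drawn double on both sides, and N4-O7 is drawn single on both sides.

A: Now for the energies: unless something else is named, barriers are counted from the minimum at the reactant end of the path and given in electronic energy, in a conductor-like polarizable continuum model of water, at B3LYP-D3(BJ)/ma-def2-SVP (with p functions on hydrogen); the geometries were optimised in that medium too. The path runs in one stage.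

B: Look at C6-C3. Where does it stand on the way up?

A: The point at 27% of the stretch of the path in which the bonds change has an electronic energy at B3LYP-D3(BJ)/ma-def2-SVP (with p functions on hydrogen) in a conductor-like polarizable continuum model of water of 8.7 kcal/mol above the minimum at the reactant end of the path, with 1.86 Å for C6-C3 (bond order 0.65).

B: At which place on the path does C6-C3 reach half of its change?

A: C6-C3 reaches half of its change at 48% of the stretch of the path in which the bonds change.

B: Where does the transition state lie?

A: The transition state is reached at 70% of that stretch.

B: How far has the bond change come there?

A: Judged by how far the bond change has come at the transition state, 76% (under 40% early, over 60% late), the transition state is late; the per cent of the stretch says where it lies on the way, which is another measure.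

B: What does C6-C3 look like at that place?

A: The point at 70% of the stretch of the path in which the bonds change has an electronic energy at B3LYP-D3(BJ)/ma-def2-SVP (with p functions on hydrogen) in a conductor-like polarizable continuum model of water of 15.9 kcal/mol above the minimum at the reactant end of the path, with 2.30 Å for C6-C3 (bond order 0.21). From the point at 70% of that stretch the energy has 4.3 kcal/mol yet to fall to the minimum at the product end of the path. The step carries an 11.6 kcal/mol reaction energy at B3LYP-D3(BJ)/ma-def2-SVP (with p functions on hydrogen) in a conductor-like polarizable continuum model of water, in electronic energy, between the minima at the two ends of the path.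

B: How high is the barrier?

A: The climb comes out as a 15.9 kcal/mol barrier at B3LYP-D3(BJ)/ma-def2-SVP (with p functions on hydrogen) in a conductor-like polarizable continuum model of water, in electronic energy, above the minimum at the reactant end of the path. Beside it stands a 19.8 kcal/mol barrier at ωB97M-V/def2-TZVP//B3LYP-D3(BJ)/ma-def2-SVP (with p functions on hydrogen) in a conductor-like polarizable continuum model of water, in electronic energy, above the minimum at the reactant end of the path.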